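What has to happen to the bonds in `COc1ccc([C:6]2=[C:7](C)[CH2:1][N:8]=[N:9][CH2:4]2)cc1>>COc1ccc([C:6]([C:7](C)=[CH2:1])=[CH2:4])cc1.[N:8]#[N:9]`?

C1-N8 and C4-N9 have to break, and no pair of atoms that stand apart in the reactant has to be joined. The step drawn here, read from left to right, is a retro-Diels-Alder loss of dinitrogen from a 3,6-dihydropyridazine to a diene.

The reactant `COc1ccc([C:6]2=[C:7](C)[CH2:1][N:8]=[N:9][CH2:4]2)cc1` is built on a six-membered ring whose atoms run C6, C7, C1, N8, N9, C4 and back to C6. C1 and C4 are methylene carbons, each with two hydrogens, one ring carbon and one ring nitrogen as its neighbours. Each nitrogen has one carbon neighbour and one nitrogen neighbour and carries no hydrogen, and N8 and N9 share a double bond. The ring's carbon-carbon double bond joins C6 and C7. C7 carries a methyl group. C6 carries a benzene ring with a methoxy group at the position opposite the point of attachment. No atom bears a formal charge on either side of the reaction.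

The two nitrogens come off as `[N:8]#[N:9]`, and N8-N9 rises to a triple bond. The other product, `[CH2:1]=[C:7](C)[C:6](=[CH2:4])c1ccc(OC)cc1`, is the diene, with its four carbons in the order C1, C7, C6, C4. C1-C7 rises to a double bond, and C6-C4 rises to a double bond, while C7-C6 drops to a single bond.

Every barrier is taken from the reactant at its lowest located minimum; barriers are told in electronic energy, at B3LYP-D3(BJ)/def2-SVP; the structures are the gas-phase ones throughout, and a solvent model is laid on them in single-point calculations. This step has a barrier of 14.2 kcal/mol in a conductor-like polarizable continuum model of acetonitrile and one of 15.1 kcal/mol in the SMD (solvation model based on density) continuum model of acetonitrile: the change of model shifts the barrier by +0.9 kcal/mol. Looking at all 345 counted steps of this class, a median shift of +0.7 kcal/mol is found, and a span of +0.5 kcal/mol to +0.9 kcal/mol for eight of ten; this step, itself counted, lies at the upper edge of that span. Where a further step of this class comes in, add 0.7 kcal/mol to the value in the conductor-like model of acetonitrile, and the result estimates that step's barrier in the SMD model of acetonitrile, plus or minus 0.2 kcal/mol, the span's greatest distance from the median; no error of a continuum model is in that margin, only the spread of the shift. With this step's own numbers the rule reads 14.2 kcal/mol plus 0.7 kcal/mol, or 14.9 kcal/mol; computed in the SMD model of acetonitrile, the barrier is 15.1 kcal/mol; the two lie 0.2 kcal/mol apart, inside the margin; with nothing added the gap would be 0.9 kcal/mol.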